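`CC(=O)[N-:8][N+:9](C)=[CH2:4].C1CC1[CH:7]=[CH2:1]>>CC(=O)[N:8]1[N:9](C)[CH2:4][C@@H:7](C2CC2)[CH2:1]1`

`CC(=O)[N-:8][N+:9](C)=[CH2:4].COC[CH:7]=[CH2:1]>>COC[C@@H:7]1[CH2:4][N:9](C)[N:8](C(C)=O)[CH2:1]1`

Each of the two reactions drawn here, read from left to right, is a 1,3-dipolar cycloaddition of an azomethine imine to an alkene.

The single change between the two structures is the group on C7 of the alkene: a cyclopropyl ring in the cyclopropyl member, and in the methoxymethyl member a methylene carbon on C7 that carries a methoxy oxygen. This group sits directly on an atom that acquires a new bond, and none of its own bonds changes. The other partner is the same azomethine imine in both members: N8 carries the formal negative charge and an acetyl group, N9 carries the formal positive charge and a methyl group, and C4 is a methylene end double-bonded to N9. In the alkene, C7 bears the changed group and one hydrogen, and C1 is the methylene end. In both members, C4-C7 forms and N8-C1 forms. C4-N9 drops to a single bond, and C7-C1 drops to a single bond. Each product is a saturated ring of five atoms, with two adjacent nitrogens and three carbons. Around this ring run N8, N9, C4, C7 and C1, with the acetyl group on N8, the methyl group on N9 and the changed group on C7.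

The two barriers have the same kind of zero: the separated molecules; a gap is called only where it is larger than 1.0 kcal/mol; both kinds of energy rest on the geometries computed at B3LYP-D3(BJ)/def2-SVP, and the harmonic frequencies are computed there too; every barrier below is computed at B3LYP-D3(BJ)/def2-SVP in the gas phase; for the free energies every molecule counts as an ideal gas at 1 atm and 298.15 K; from two separated molecules a barrier in free energy also counts the free motion that is lost when the two move as one at the saddle point, which the electronic energy leaves out. The members are compared by their endo transition states, and the exo ones are left out.

In electronic energy one finds a barrier of 8.0 kcal/mol for the cyclopropyl member and of 5.2 kcal/mol for the methoxymethyl member: the methoxymethyl member has the lower barrier, by 2.8 kcal/mol.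

The cyclopropyl member comes to a barrier of 22.3 kcal/mol in free energy, the methoxymethyl member to one of 19.8 kcal/mol: the methoxymethyl member has the lower barrier, by 2.5 kcal/mol.

The cyclopropyl member's barrier moves by +14.3 kcal/mol from electronic energy to free energy, the methoxymethyl member's by +14.6 kcal/mol; taken as the methoxymethyl member's barrier less the cyclopropyl member's, the gap is -2.8 kcal/mol in electronic energy and -2.5 kcal/mol in free energy, a move of 0.3 kcal/mol.

Among 94 counted pairs that 113 reactions of the class form, the same change of the kind of energy moves a barrier by 15.2 kcal/mol in the median and a pair's gap by 0.5 kcal/mol, sizes without sign; eight of ten gaps move by 1.0 kcal/mol or less; 63 of the pairs have a gap that is called in electronic energy: in free energy the order is kept in 57 of these, turned round in none and too close to call in 6; this pair is among those counted.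

With a further pair of the class in view, the gap in electronic energy carries over to free energy as it is, within 1.0 kcal/mol in eight cases of ten; the barriers themselves move at least twice as far: 15.2 kcal/mol in the median against 0.5 kcal/mol; none of these numbers says how accurate the harmonic treatment is.

This pair's gap moves by 0.3 kcal/mol, within the allowance of 1.0 kcal/mol; the order of the two holds, with the methoxymethyl member the lower in electronic energy as in free energy.

How often such an estimate holds was counted on some computed cases of the class; for further cases it may hold less often.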